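Let us begin with what the forecaster had on the desk: the structures of the step, the bonds that change, the level, the medium and the question asked. What it did not have was a single number from the calculation, so you should read this case the same way, from the drawing outward. You are looking at the same drawing: `CCC/[C:7](=[N:4]\C)[O:3][c:6]1ccccc1>>CCC[C:7]([N:4](C)[c:6]1ccccc1)=[O:3]`. The step drawn here, read from left to right, is a Chapman rearrangement.

What must change? C6-O3 breaks and C6-N4 forms, so the ring moves from oxygen to nitrogen. At the same time, C7-N4 drops to a single bond and O3-C7 rises to a double bond.

How did the forecaster read this? The forecaster pictured the lone pair on N4 attacking C6, with O3 as the leaving group. It reasoned that C6 would have to bear the incoming nitrogen and the departing oxygen at once, in a nearly tetrahedral geometry. The forecaster thought the phenyl ring would have no substituent to take up negative charge, and it judged that nothing would help the attack. The forecaster argued that the propyl group on C7 would make the nitrogen a slightly better nucleophile but would do nothing for the leaving oxygen. From these points the forecaster inferred a value for the barrier.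

What about the geometry? The forecaster reasoned that the cycle of N4, C7, O3 and C6 would hold both partial bonds to similar lengths. Both should be stretched beyond their normal values. The forecaster reasoned that C6-O3 would be the shorter of the pair, since oxygen should form intrinsically shorter bonds. The forecaster concluded that the transition state would sit in the middle of the path.

Now open the calculation. Barriers are counted from the minimum at the reactant end of the path; unless something else is named they are given in electronic energy, in the gas phase, at ωB97M-V/def2-TZVP//B3LYP-D3(BJ)/def2-SVP. Start with the two ends: the calculation finds a reaction energy in electronic energy between the minima at the two ends of the path at ωB97M-V/def2-TZVP//B3LYP-D3(BJ)/def2-SVP in the gas phase that comes to -17.8 kcal/mol. What lies between them? The path has a single stage.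

Does a surrounding medium touch the climb? Going from the gas phase to the SMD (solvation model based on density) continuum model of toluene at B3LYP-D3(BJ)/def2-SVP, in electronic energy, lowers the barrier, counted from the reactant at its lowest located minimum, by 1.7 kcal/mol. For the polar case, going from the gas phase to the SMD (solvation model based on density) continuum model of acetonitrile at B3LYP-D3(BJ)/def2-SVP, in electronic energy, lowers the barrier, counted from the reactant at its lowest located minimum, by 2.6 kcal/mol.

Back in the gas phase, how high is the climb, and how much does the method matter? With the saddle point and the minima on both sides kept as optimised at B3LYP-D3(BJ)/def2-SVP, the barrier in electronic energy above the minimum at the reactant end of the path in the gas phase comes to 40.6 kcal/mol at B3LYP-D3(BJ)/def2-SVP, 43.5 kcal/mol at M06-2X/6-311+G(d,p), 44.0 kcal/mol at M06-2X/def2-TZVP, 41.3 kcal/mol at ωB97X-D/def2-SVP and 41.1 kcal/mol at ωB97M-V/def2-TZVP. The blind forecast of 40.0 kcal/mol for the barrier in electronic energy above the minimum at the reactant end of the path at ωB97M-V/def2-TZVP//B3LYP-D3(BJ)/def2-SVP in the gas phase was 1.1 kcal/mol too low, which counts as a hit.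

Where do the atoms stand at the top? Take the bond that forms: the optimised structures have a C6-N4 distance of 1.43 Å at the product end of the path and a C6-N4 distance of 1.83 Å at the transition state. The forecast of 2.00 Å for C6-N4 was 0.17 Å too long.

Then the bond that breaks: the calculation has a C6-O3 distance of 1.38 Å at the reactant end of the path, and next comes a C6-O3 distance of 1.71 Å at the transition state. The forecast of 1.93 Å for C6-O3 was 0.22 Å too long.

That leaves the look of the saddle point. By bond order is meant the Wiberg bond order in the IAO basis, by charge the IAO charge, at B3LYP-D3(BJ)/def2-SVP. The structure there carries C6-N4 with a bond order of 0.51 at the transition state and C6-O3 with a bond order of 0.57. On the two bonds at C7 you find O3-C7 with a bond order of 1.27 and C7-N4 with a bond order of 1.56.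

And the atoms at either side of C7? For nitrogen the calculation has a charge of -0.33 e on N4 at the reactant end of the path and a charge of -0.23 e on N4 at the transition state. For oxygen it has a charge of -0.33 e on O3 at the reactant end of the path and a charge of -0.40 e on O3 at the transition state.

How far along is the step at this point? C6-N4 stands at 49% of its change in bond order, and C6-O3 stands at 42% of its change in bond order. The two forming and breaking bonds have made 46% of their change in bond order on average, with a synchronicity of 0.92 at the transition state. The blind forecast that the transition state would be central holds: the saddle point is central.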